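I start at the reactant end of the path, with the structures. Here is the step as drawn: `C/[N:7]=[C:6](\c1cccc([N+](=O)[O-])c1)[N:2]=[N+:9]=[N-:3]>>C[n:7]1[c:6](-c2cccc([N+](=O)[O-])c2)[n:2][n:9][n:3]1`. As drawn, from left to right, this step is an azide-tetrazole ring closure.

I read the left side atom by atom. A methyl group stands on N7. N7 carries a double bond to C6. C6 holds two groups: a benzene ring with a nitro group meta to C6, and the azide chain through N2. That chain runs N2, N9, N3. N9 carries the formal plus charge of the chain and N3 the formal minus charge. So the open chain N7, C6, N2, N9, N3 has five atoms. N7 and N3 are its two ends.

Now the right side. The product carries a five-membered ring of four nitrogens and one carbon. I trace the ring. N7 is bonded to C6 and N3. N3 is bonded to N9. N9 is bonded to N2. N2 is bonded to C6. The methyl group is still on N7. The nitrophenyl ring is still on C6. The nitro group keeps its drawn charges on both sides. One connection is new: N7-N3 forms, so the ring closes. No connection is cut.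

The bond orders are of Wiberg's kind, in the IAO basis and the charges are IAO charges. In the calculation, the order of C6-N2 goes up, and the orders of N7-C6 and N9-N3 go down.

That settles what changes. Three questions stay open. How high is the barrier? Where on the path does the transition state lie? How many stages does the path have?

I need energies now: energies are given in electronic energy at B3LYP-D3(BJ)/def2-SVP in the gas phase, unless something else is named, and a barrier is counted from the minimum at the reactant end of the path.

I walk the path from the reactant end. The thing to look at is the gap between N7 and N3, the pair that has to join. At 1% of the stretch of the path in which the bonds change the electronic energy at B3LYP-D3(BJ)/def2-SVP in the gas phase is 9.9 kcal/mol above the minimum at the reactant end of the path, with N7-N3 at 2.52 Å (bond order 0.11).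

I note that and move on to the top of the climb. What does the top cost? The climb comes out as a barrier of 13.0 kcal/mol in electronic energy above the minimum at the reactant end of the path at B3LYP-D3(BJ)/def2-SVP in the gas phase, with a barrier of 13.8 kcal/mol in electronic energy above the minimum at the reactant end of the path at ωB97M-V/def2-TZVP//B3LYP-D3(BJ)/def2-SVP in the gas phase beside it.

Next, the place of the top. The transition state lies at 32% of the stretch of the path in which the bonds change. Judged by how far the bond changes have come, the transition state is early.

I take that as settled and turn to the count of stages. The path has a single stage.

One more mark on the new bond. Where does it reach the middle of its change? N7-N3 is half changed at 59% of the stretch of the path in which the bonds change.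

I go on beyond the top. The pair to watch is still N7 and N3. At 76% of the stretch of the path in which the bonds change the electronic energy at B3LYP-D3(BJ)/def2-SVP in the gas phase is 1.7 kcal/mol above the minimum at the reactant end of the path, with N7-N3 at 1.69 Å (bond order 0.86). At 76% of that stretch the path is not yet at its end: the energy there lies 19.8 kcal/mol above the minimum at the product end of the path. The calculation finds a reaction energy in electronic energy between the minima at the two ends of the path at B3LYP-D3(BJ)/def2-SVP in the gas phase that comes to -18.1 kcal/mol.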